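`C1CC1[C:9]#[N+:3][O-:4].C/[CH:2]=[CH:7]/C=O`

The ring in which the bonds change has five atoms: C9, N3, O4, C7 and C2. Three of them come from cyclopropanecarbonitrile oxide, `C1CC1[C:9]#[N+:3][O-:4]`, and two from crotonaldehyde, `C/[CH:2]=[CH:7]/C=O`. In cyclopropanecarbonitrile oxide, C9 is triply bonded to N3, which carries a formal positive charge, and O4, bonded to N3, carries a formal negative charge. The only other substituent on C9 is a cyclopropyl group, attached through one carbon of its three-membered ring. In crotonaldehyde, C2 and C7 are joined by a double bond. C2 bears a methyl group and one hydrogen, and C7 bears a formyl group and one hydrogen. As drawn, the methyl and formyl groups stand on opposite sides of that double bond. In the transition state of this step, the formyl group's carbonyl is s-cis to the reacting C2-C7 double bond. The reaction joins the two molecules at both ends: C9-C2 forms between the cyclopropyl-bearing carbon and the methyl-bearing carbon, and O4-C7 forms between the oxygen and the formyl-bearing carbon. In the same step, C9-N3 drops from a triple to a double bond and C2-C7 drops to a single bond. The product, `C[C@H:2]1[C:9](C2CC2)=[N:3][O:4][C@@H:7]1C=O`, is an isoxazoline and carries no formal charges. Going round its ring from O4, the atoms run N3, C9, C2 and C7, and C7 closes back onto O4. The cyclopropyl group stays on C9, which is now a ring carbon next to N3. The methyl group stays on C2, between C9 and C7. The formyl group stays on C7, next to the ring oxygen, and lies outside the ring with its carbonyl unchanged as drawn. C2 and C7 each keep one hydrogen and are stereocentres in the drawn product. For this reaction's class there is a card, counted over 30 reactions that we computed ourselves; as drawn, each is a 1,3-dipolar cycloaddition of a nitrile oxide to an alkene, and each has a path that joins its two ends; all of them pair a nitrile oxide with an (E)-1,2-disubstituted alkene, come from parent structures in which the group on the nitrile oxide's carbon and the (E) group across the double bond from the methyl group are varied, and have 9 to 11 non-hydrogen atoms in all. The level is ωB97M-V/def2-TZVP//B3LYP-D3(BJ)/def2-SVP in the gas phase, the energies are electronic, and a barrier counts from the separated molecules. On the card the middle eight tenths of the barriers run from 8.8 kcal/mol to 14.7 kcal/mol, around a median of 11.7 kcal/mol. With each member left out in turn, the median of the others misses its barrier by 2.4 kcal/mol on the mean and comes within two kcal/mol for 43% of them. Left out in its turn, this reaction is given 11.4 kcal/mol. The barrier from the calculation itself is 11.9 kcal/mol. Among the card's barriers this one lies inside the span that holds eight of ten. At 0.5 kcal/mol too low, the estimate's miss is smaller than the card's mean error of 2.4 kcal/mol. At the saddle point, C9-C2 measures 2.12 Å to 2.23 Å in eight of ten of the card's reactions, 2.20 Å by the card's estimate and 2.09 Å in the calculation; O4-C7 measures 2.19 Å to 2.61 Å in eight of ten of the card's reactions, 2.39 Å by the card's estimate and 2.38 Å in the calculation. By how far its bonds have changed, this is an early transition state.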